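I start with what the forecaster had. It had the structures. It had the bonds that change. It had no computed number and no view of the path. So I look at the same drawing first.

The reaction as drawn is `C[C:2]1(C)[CH:5]=[C:9](C(F)(F)F)[CH:3]=[CH:6][S:4]1>>C[C:2](C)=[CH:5]/[C:9](C(F)(F)F)=[CH:3]\[CH:6]=[S:4]`.

As drawn, from left to right, this step is a six-electron ring opening of a 2H-thiopyran, in which the bond from sulfur to the saturated ring carbon breaks, to an open-chain thiocarbonyl compound with a cis middle double bond.

I read the left side. The ring on the left has six members. C2 carries two methyl groups. C9 carries the trifluoromethyl group. The left side has two double bonds, C5-C9 and C3-C6. I read the right side. The ring is gone. There are three double bonds now, at C2-C5, C9-C3 and S4-C6. Both methyl groups stay on C2, and the trifluoromethyl group stays on C9.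

Now I go bond by bond. S4-C2 breaks. S4-C6 rises to a double bond. C2-C5 rises to a double bond. C9-C3 rises to a double bond. C5-C9 drops to a single bond. C3-C6 drops to a single bond.

That is the drawing. Next comes the forecaster's reasoning, step by step. The forecaster judged the carbon-sulfur double bond on the right to be weak next to the ring single bond lost. So the opening should run uphill overall. An uphill step should put its transition state toward the product side. The forecaster concluded that the transition state would be late. It expected S4-C2 to be stretched well past its resting length at that point. The forecaster reasoned that two things would shape the barrier. One would be the weak double bond formed. The other would be the relief at C2 as that carbon flattened toward an alkene. The forecaster concluded with a single figure for the barrier.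

I leave the forecast there and turn to the calculation. It locates a saddle point with a single imaginary frequency of 253i cm-1.

I want the energies next. Unless something else is named, an energy here is a free energy (low modes after Grimme, 1 atm) at ωB97M-V/def2-TZVP on geometries from B3LYP-D3(BJ)/def2-SVP in the gas phase and a barrier is counted from the reactant at its lowest located minimum.

I take the two ends of the step. For the whole step I have a reaction energy of 18.4 kcal/mol at ωB97M-V/def2-TZVP//B3LYP-D3(BJ)/def2-SVP in the gas phase, in free energy (low modes after Grimme, 1 atm), between the reactant and the product, each at its lowest located minimum.

Then I take the climb. It comes out as a barrier of 31.0 kcal/mol at ωB97M-V/def2-TZVP//B3LYP-D3(BJ)/def2-SVP in the gas phase, in free energy (low modes after Grimme, 1 atm), above the reactant at its lowest located minimum.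

The blind forecast of 32.0 kcal/mol for the barrier in free energy (low modes after Grimme, 1 atm) above the reactant at its lowest located minimum at ωB97M-V/def2-TZVP//B3LYP-D3(BJ)/def2-SVP in the gas phase was 1.0 kcal/mol too high, which counts as a hit.

Next, the breaking bond. The path starts with S4-C2 at 1.86 Å at the reactant end of the path. The optimised saddle point has S4-C2 at 2.63 Å at the transition state.

Turning to that distance, the forecast of 2.50 Å for S4-C2 was 0.13 Å too short, which counts as a hit.

I need a convention for the electrons now. The bond orders are of Wiberg's kind, in the IAO basis and the charges are IAO charges, at B3LYP-D3(BJ)/def2-SVP.

I look at the two atoms of the breaking bond. Their charges start as 0.17 e on S4 at the reactant end of the path with -0.01 e on C2. Then come -0.04 e on S4 at the transition state and 0.13 e on C2.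

Now I walk around the whole set of bonds at the saddle point. The breaking bond stands as S4-C2 with a bond order of 0.28. The two bonds at the ends of the chain have S4-C6 with a bond order of 1.58 and C2-C5 with a bond order of 1.46. Inside the chain I find C9-C3 with a bond order of 1.43, C5-C9 with a bond order of 1.33 and C3-C6 with a bond order of 1.35.

I put a measure on the breaking bond. S4-C2 has covered 73% of the way to its product bond order.

Along the path the bonds change in one stage.

Where on the path does the saddle point lie? The blind forecast that the transition state would be late holds: this is a late transition state.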